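`ClC(Cl)(Cl)[C:7]([O:9][C@H:2](C1OCCO1)[CH:8]=[CH2:6])=[NH:4]`

The bond N4-C6 has to form and the bond O9-C2 has to break in `ClC(Cl)(Cl)[C:7]([O:9][C@H:2](C1OCCO1)[CH:8]=[CH2:6])=[NH:4]>>ClC(Cl)(Cl)[C:7](=[O:9])[NH:4][CH2:6]/[CH:8]=[CH:2]\C1OCCO1`. As drawn, from left to right, this step is a [3,3]-sigmatropic rearrangement of an allylic imidate to an amide (the Overman type).

What is the molecule on the left? It is an imidate built around C7. This carbon carries a trichloromethyl group, a double bond to N4 and a single bond to O9. N4 bears one hydrogen. O9 leads to C2, a stereocentre as drawn, which bears one hydrogen and two further groups. One is a vinyl group, with C8 attached to C2 and C6 as its terminal methylene carbon. The other is a dioxolane ring of five atoms, two oxygens and three carbons, joined to C2 through the carbon that stands between its two oxygens.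

What is the molecule on the right? It is an amide whose carbonyl carbon carries the trichloromethyl group. Its nitrogen bears one hydrogen and an open chain of three carbons, and that chain ends in the dioxolane ring.

Which other bonds differ between the two drawings? At the imidate carbon, C7-O9 rises to a double bond and N4-C7 drops to a single bond. In the chain, C8-C6 drops to a single bond and C2-C8 rises to a double bond.

What becomes of the two ends of the chain? C6 is a methylene carbon bonded to N4 on the right. C2 is no longer a stereocentre: it is an alkene carbon with one hydrogen and the dioxolane ring, and the new double bond is drawn cis, with C6 and the ring on the same side.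

All energies are electronic energies in the gas phase; a reaction energy is the difference between the reactant and the product, each at its lowest located minimum; only the level of the energy changes: the geometries are those of B3LYP-D3(BJ)/def2-SVP. This step's reaction energy is -19.1 kcal/mol at B3LYP-D3(BJ)/def2-SVP and -17.1 kcal/mol at B3LYP-D3(BJ)/def2-TZVP, a shift of +2.0 kcal/mol. In this class, with 279 steps counted, the shift has its median at +1.6 kcal/mol; +0.6 kcal/mol to +2.5 kcal/mol holds eight of ten; this step is among those counted and lies inside that span. For a further step in this class, add 1.6 kcal/mol to its reaction energy at B3LYP-D3(BJ)/def2-SVP to estimate the one at B3LYP-D3(BJ)/def2-TZVP, give or take 1.0 kcal/mol, that span's farthest reach from its median; what the margin covers is the shift's spread among the counted steps, not the error of either level. For this step the rule yields -19.1 kcal/mol plus 1.6 kcal/mol, that is -17.5 kcal/mol; the value computed at B3LYP-D3(BJ)/def2-TZVP is -17.1 kcal/mol; the difference, 0.4 kcal/mol, is inside the margin.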